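`c1ccc([N+:3](=[CH2:9])[O-:4])cc1.COC(=O)O[CH:5]=[CH2:1]`

I keep meeting several numbers for one saddle point: which of them is "the barrier"?

The ring of atoms in which the bonds change has five members, N3, O4, C5, C1 and C9, and they stand in this reaction: `c1ccc([N+:3](=[CH2:9])[O-:4])cc1.COC(=O)O[CH:5]=[CH2:1]>>COC(=O)O[C@@H:5]1[O:4][N:3](c2ccccc2)[CH2:9][CH2:1]1`. The step drawn here, read from left to right, is a 1,3-dipolar cycloaddition of a nitrone to an alkene.

On the left, N3 carries the phenyl ring and a positive formal charge, O4 carries a negative one, and C9 is a methylene end doubly bonded to N3. In the other molecule, C5 bears the methoxycarbonyloxy group and C1 is the methylene end of the double bond. Reading across to the right, two bonds form, C9-C1 and O4-C5. C9-N3 drops to a single bond, and C1-C5 drops to a single bond. The saddle point between the two sides is endo, with methoxycarbonyloxy as the reference group.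

Your question now splits up. How high does that saddle point stand? Counted from what? And what becomes of the number when the method for the energy changes?

We need one convention to start with: what follows is electronic energy at ωB97M-V/def2-TZVP on geometries from B3LYP-D3(BJ)/def2-SVP in the gas phase, with each barrier counted from the separated molecules, wherever nothing else is named. With it, the climb to the saddle point comes out as an 11.3 kcal/mol barrier at ωB97M-V/def2-TZVP//B3LYP-D3(BJ)/def2-SVP in the gas phase, in electronic energy, above the separated molecules.

Now the starting point of the count. Two partners can also settle into a complex, and that complex is the minimum at the reactant end of the path. Starting from it, the same saddle point carries a 15.9 kcal/mol barrier at ωB97M-V/def2-TZVP//B3LYP-D3(BJ)/def2-SVP in the gas phase, in electronic energy, above the complex of the two partners. Both numbers belong to one structure. The distance between the two zeros can also be read with the method that supplied the geometries. Counted from the complex of the two partners the barrier in electronic energy at B3LYP-D3(BJ)/def2-SVP in the gas phase is 7.7 kcal/mol higher than counted from the separated molecules. The depth of the complex is no sharp number here: in a double-zeta basis close partners borrow each other's basis functions, and that lowers both the complex and the transition state by a few kcal/mol against the separated molecules.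

Next, hold the structures still and change only the method used for the energy. One set of structures, the saddle point and the minima on both sides as optimised at B3LYP-D3(BJ)/def2-SVP, gives a barrier in electronic energy above the separated molecules in the gas phase of 3.0 kcal/mol at B3LYP-D3(BJ)/def2-SVP, 3.3 kcal/mol at B3LYP-D3(BJ)/6-31G(d), 11.9 kcal/mol at M06-2X/def2-TZVP, 11.0 kcal/mol at ωB97X-D/6-311+G(d,p) and 11.3 kcal/mol at ωB97M-V/def2-TZVP. Each value can then be set against the one from the method that made the geometries. From B3LYP-D3(BJ)/def2-SVP to B3LYP-D3(BJ)/6-31G(d)//B3LYP-D3(BJ)/def2-SVP the barrier, counted from the separated molecules, moves by 0.3 kcal/mol: the two values count as about the same; both barriers are in electronic energy in the gas phase. Next, from B3LYP-D3(BJ)/def2-SVP to M06-2X/def2-TZVP//B3LYP-D3(BJ)/def2-SVP the barrier, counted from the separated molecules, rises by 8.9 kcal/mol; both barriers are in electronic energy in the gas phase. Then, from B3LYP-D3(BJ)/def2-SVP to ωB97X-D/6-311+G(d,p)//B3LYP-D3(BJ)/def2-SVP the barrier, counted from the separated molecules, rises by 8.0 kcal/mol; both barriers are in electronic energy in the gas phase.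

Where does the step lead once the ring has closed? The path ends with a -34.0 kcal/mol reaction energy at B3LYP-D3(BJ)/def2-SVP in the gas phase, in electronic energy, between the minima at the two ends of the path. The calculation also has a -38.4 kcal/mol reaction energy at ωB97M-V/def2-TZVP//B3LYP-D3(BJ)/def2-SVP in the gas phase, in electronic energy, between the minima at the two ends of the path.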